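`[CH2:5]1[C@H:6]([C@@H:7]([N:1]2C(=O)[C@H](CC2)Nc2c3cc(C(F)(F)F)ccc3ncn2)[CH2:2][CH2:8][C@H:3]1[N:4](C)C)[NH:9]C(C)=O`

We begin with the cyclohexane ring C6-C5-C3-C8-C2-C7, the part that moves in this molecule: `[CH2:5]1[C@H:6]([C@@H:7]([N:1]2C(=O)[C@H](CC2)Nc2c3cc(C(F)(F)F)ccc3ncn2)[CH2:2][CH2:8][C@H:3]1[N:4](C)C)[NH:9]C(C)=O`. The step is a cyclohexane ring moving out of its chair. Three nitrogens hang on this ring. C6 carries N9, the nitrogen of an acetamide group, and C3 carries N4, the nitrogen of a dimethylamino group. C7, bonded to C6, carries N1, the nitrogen of a lactam ring, and that lactam ring leads through an amino link to a quinazoline bearing a trifluoromethyl group. The origin of the energies and geometries is OrbMol v2, a neural network potential. The drawing leaves us several questions. Which of the three nitrogens stand axial in the chair we start from, and which equatorial? Must a chair with an axial group be the lower of the two chairs? What shape does the ring reach at the end, how deep is its pucker along the way, and how tall is the barrier? N9 on C6 is axial, N4 on C3 is axial and N1 on C7 is equatorial in the starting chair. A chair with an axial group need not be the lower of the ring's two chairs. The ring begins as a chair and ends as a twist-boat. The potential stands in for ωB97M-V/def2-TZVPD. In the chair the ring's puckering amplitude is 0.59 Å, at the top 0.56 Å, in the twist-boat 0.77 Å. Numbers mean gas-phase electronic energy, counted from the starting minimum. On the way out, the ring crosses a saddle point 10.8 kcal/mol above the start. The barrier rests on a single starting conformer. The end lies 4.3 kcal/mol above the start. The same crossing costs 6.5 kcal/mol for the reverse step. Other ways out of this chair, and the other chair, were not computed.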